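A: In `CO[C@@:3]1(c2ccoc2)[CH:5]=[CH:6][C:8]1=O>>CO/[C:3](c1ccoc1)=[CH:5]/[CH:6]=[C:8]=O`, which bonds have to change, and how high is the barrier?

B: Start with the bonds. C3-C8 breaks. C6-C8 rises to a double bond. C3-C5 rises to a double bond. C5-C6 drops to a single bond. No bond forms between atoms that are apart in the reactant: the whole change is one break and three changes of order.

Now see where those atoms stand. The reactant holds a four-membered carbon ring. Going round it, C3 is joined to C5, C5 to C6 by the double bond, C6 to C8, and C8 back to C3. C3 carries a methoxy group and a furan ring, has no hydrogen, and is a stereocentre as drawn. C5 and C6 carry one hydrogen each. C8 is the carbonyl carbon, with its oxygen doubly bonded.

Now open the ring at C3-C8. The ring is gone, and the carbons stand in an open chain, C3, C5, C6, C8, with the oxygen at its end. C3 keeps both its substituents and now carries a double bond to C5, so the stereocentre of the reactant is gone. C8 carries two double bonds, one to C6 and one to its oxygen: that end of the chain is a ketene. C5 and C6 keep their hydrogens and are joined by a single bond between the two double bonds of the chain.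

The bookkeeping balances: the broken single bond and one pair of the ring's double bond are given up, and two new double bonds take up those two pairs. Reactant and product are isomers: no atom enters or leaves, and the methoxy group and the furan ring stay as they are drawn.

All of this is one step with one saddle point between two minima, so the question is how high that saddle point stands.

Each number in a solvent rests on single points at the gas-phase geometries, in electronic energy at B3LYP-D3(BJ)/def2-SVP, and is set against the gas phase; the barrier is counted from the minimum at the reactant end of the path; up to 0.5 kcal/mol counts as about the same.

For this opening of the ring the calculation gives a barrier of 21.0 kcal/mol in the gas phase.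

The conductor-like model raises the barrier by 0.6 kcal/mol in acetonitrile and raises it by 0.3 kcal/mol in toluene: the second counts as about the same as in the gas phase.

SMD raises the barrier by 0.8 kcal/mol in acetonitrile and raises it by 0.6 kcal/mol in toluene.

For each solvent the two continuum models, the conductor-like one and SMD, give barriers within 0.5 kcal/mol of each other.

The charges are IAO charges.

The labelled atoms are C3, C5, C6 and C8, the carbons of the ring as drawn, and at them C3-C8 breaks, C6-C8 rises to a double bond, C3-C5 rises to a double bond and C5-C6 drops to a single bond.

Signs aside, the labelled atoms bear about as much charge at the transition state as at the reactant end of the path.

In every 100 steps computed alike whose labelled atoms bear about as much charge, signs aside, at the transition state, acetonitrile in the conductor-like model lowers the barrier in 51, raises it in 16 and leaves it about the same in 33: this step belongs to the 16 with the higher barrier; in SMD acetonitrile raises this step's barrier.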